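What does it take for this step to run, `CC(=O)/[CH:5]=[N+:9](\C)[CH2-:3].C[C:7](C=O)=[CH2:2]>>CC(=O)[C@@H:5]1[N:9](C)[CH2:3][C@:7](C)(C=O)[CH2:2]1`, and what does its transition state look like?

On first sight of these structures the forecaster thought of a reactive, high-energy dipole. The step drawn here, read from left to right, is a 1,3-dipolar cycloaddition of an azomethine ylide to an alkene. Partner A is `[CH2-:3]/[N+:9](C)=[CH:5]/C(C)=O`, which bears C3, C5 and N9, and partner B is `[CH2:2]=[C:7](C)C=O`, which bears C2 and C7.

Let us read the drawing slowly. Partner A carries an acetyl group on C5, a bare methylene at C3 and a methyl group on N9. Partner B carries a methyl group and a formyl group on C7, and C2 is its terminal methylene. Two bonds form, C5-C2 and C3-C7. The product holds a five-membered ring with one nitrogen in it.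

The forecaster reasoned that the acetyl group would lower the energy of the dipole and make it less nucleophilic, which should raise the climb somewhat. It expected the formyl group to keep partner B reactive. The forecaster concluded that these effects could be weighed into one figure for the barrier above the separated molecules. For the two new bonds, the forecaster expected C5-C2 to be clearly ahead of C3-C7. C5-C2 would join a singly substituted ylide carbon to an open terminal methylene, whereas C3-C7 would have to reach a carbon that already carried methyl and formyl groups. Because the dipole should be reactive, the forecaster reasoned that the transition state would come early, with both bonds still long and the ring far from closed.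

Now let us go through the calculation, one question at a time. For the energies, the level is ωB97X-D/def2-TZVP//B3LYP-D3(BJ)/def2-SVP in the gas phase, the energies are given in electronic energy and a barrier is counted from the separated molecules, unless something else is named. The path runs in one stage. End to end, the step comes with a reaction energy of -55.7 kcal/mol at ωB97X-D/def2-TZVP//B3LYP-D3(BJ)/def2-SVP in the gas phase, in electronic energy, between the separate, relaxed molecules of the two sides.

Next comes the climb itself. The calculation gives a barrier of 6.0 kcal/mol at ωB97X-D/def2-TZVP//B3LYP-D3(BJ)/def2-SVP in the gas phase, in electronic energy, above the complex of the two partners. For the other starting point it has a barrier of -0.1 kcal/mol at ωB97X-D/def2-TZVP//B3LYP-D3(BJ)/def2-SVP in the gas phase, in electronic energy, above the separated molecules. The blind forecast of 10.0 kcal/mol for the barrier in electronic energy above the separated molecules at ωB97X-D/def2-TZVP//B3LYP-D3(BJ)/def2-SVP in the gas phase turned out 10.1 kcal/mol too high. The minus sign means that the saddle point lies below the separated molecules, which first bind to a complex 6.1 kcal/mol below them.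

What does each partner pay on the way to the saddle point? The electronic distortion energy of partner A at B3LYP-D3(BJ)/def2-SVP in the gas phase, 9.1 kcal/mol, is larger than that of partner B, 6.8 kcal/mol. Set against those costs stands an electronic interaction energy of -20.5 kcal/mol between the two distorted partners at the transition state at B3LYP-D3(BJ)/def2-SVP in the gas phase.

Now the geometry, which is where your second question begins. The saddle point has a single imaginary frequency of 287i cm-1. C5-C2 makes up 61% of the stretching of the two forming bonds in the imaginary mode, and C3-C7 makes up 39% of the stretching of the two forming bonds in the imaginary mode. The optimised structure has C5-C2 at 2.22 Å at the transition state. The forecast of 2.22 Å for C5-C2 turned out exactly right, which counts as a hit. For the other forming bond it shows C3-C7 at 2.47 Å. The forecast of 2.55 Å for C3-C7 turned out 0.08 Å too long, which counts as a hit. For scale, the path ends with C5-C2 at 1.54 Å at the product end of the path and C3-C7 at 1.59 Å.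

How far have the bonds come at the saddle point? Bond orders are Wiberg bond orders in the IAO basis and charges are IAO charges, at B3LYP-D3(BJ)/def2-SVP. The forming bonds show a C5-C2 bond order of 0.37 at the transition state and a C3-C7 bond order of 0.21. Within the two partners the calculation has a C2-C7 bond order of 1.48 and a C3-N9 bond order of 1.42. Charge has moved as well: partner A has given up 0.21 e of charge at the transition state, and partner B has taken up 0.21 e of charge at the transition state. C5-C2 stands at 33% of its change in bond order at the transition state, and C3-C7 stands at 21% of its change in bond order. On average the two forming bonds stand at 27% of their change in bond order. The blind forecast that the transition state would be early holds: the saddle point is early.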